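In `C/[CH:1]=[C:2](\C)[O:3][B:6](C)C.C[CH:5]=[O:9]>>C[C@H:1]([C:2](C)=[O:3])[C@H:5](C)[O:9][B:6](C)C`, C1-C5 and B6-O9 have to be made and O3-B6 has to be broken. As drawn, from left to right, this step is an aldol addition of a boron enolate to an aldehyde over a ring of six in which boron passes from the enolate's oxygen to the aldehyde's. The left side holds two molecules. The boron enolate `C/[CH:1]=[C:2](\C)[O:3][B:6](C)C` has a carbon-carbon double bond between C1 and C2, drawn with a defined geometry, and a methyl group on each of those two carbons. Its oxygen O3 stands between C2 and B6, and B6 carries two methyl groups. The aldehyde `C[CH:5]=[O:9]` is acetaldehyde: C5 is its carbonyl carbon, with a methyl group and a hydrogen, and O9 is its carbonyl oxygen. The right side holds one molecule, `C[B:6](C)[O:9][C@@H:5](C)[C@H:1](C)[C:2](C)=[O:3]`, a ketone with its carbonyl at C2 and O3. The new C1-C5 bond links the two carbon frameworks into one chain, and the new B6-O9 bond puts the boron on the oxygen that hangs from C5. C1-C2 drops to a single bond, C2-O3 rises to a double bond, and O9-C5 drops to a single bond. C1 and C5 each carry a methyl group and a hydrogen, and the product is drawn with a defined configuration at both of these new stereocentres. Each reaction energy is the difference between the separate, relaxed molecules of the two sides: what the product side has, less what the reactant side has; everything here is at B3LYP-D3(BJ)/def2-SVP in the gas phase, the geometries and harmonic frequencies too; throughout this class two molecules become one; each species counts as an ideal gas at 1 atm, 298.15 K; what is called the entropy term is minus the temperature times the change of entropy: plus where entropy is lost, minus where it is gained. This step has an electronic reaction energy of -30.1 kcal/mol; in free energy it stands at -13.5 kcal/mol: a correction of +16.6 kcal/mol. By itself the entropy term is +13.4 kcal/mol: of two molecules' translation and rotation only one molecule's is left in the product; zero-point energy and thermal enthalpy make up the other +3.2 kcal/mol of the correction. Over 30,148 computed steps of every class in which two molecules become one (up to 28 non-hydrogen atoms), the correction has a median of +18.1 kcal/mol, and four in five lie between +16.0 kcal/mol and +19.8 kcal/mol; for a similar step of a class not counted here the rule by the count of molecules says: add 18.1 kcal/mol to its electronic reaction energy; margin 2.1 kcal/mol. That count is mostly of cycloadditions, though, and a whole class of any kind can lie outside its margin, often at about 15 kcal/mol. In this one class 70 steps are counted: median correction +16.3 kcal/mol, four fifths of them between +15.0 kcal/mol and +16.9 kcal/mol; this step lies inside that range. The reaction energy in free energy of a further step of this class is estimated as its electronic reaction energy plus 16.3 kcal/mol, the margin being 1.3 kcal/mol (how far that range reaches from its median: at least four in five of the counted steps stay within that margin); what the margin covers is the correction's spread, not the error of a reaction energy. For this step the estimate by the count of molecules is -12.0 kcal/mol, the computed value -13.5 kcal/mol: 1.5 kcal/mol away, inside the count's margin of 2.1 kcal/mol. Worked with the class's median, -30.1 kcal/mol plus 16.3 kcal/mol comes to -13.8 kcal/mol, which lies 0.3 kcal/mol from the computed -13.5 kcal/mol, inside the class's margin of 1.3 kcal/mol; on this step the class's rule is the closer of the two.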